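Which groups sit on or next to the reacting atoms in `C/[N+:5]([CH2-:4])=[CH:7]/C.C[C:9]#[C:6]C=O>>C[N:5]1[CH2:4][C:6](C=O)=[C:9](C)[C@H:7]1C`? The step drawn here, read from left to right, is a 1,3-dipolar cycloaddition of an azomethine ylide to an alkyne.

On the left stands the azomethine ylide `C/[N+:5]([CH2-:4])=[CH:7]/C`. N5 carries a methyl group and a formal positive charge. C4 is a methylene end with a formal negative charge. C7, double-bonded to N5, carries one hydrogen and a methyl group. Beside it stands the alkyne `C[C:9]#[C:6]C=O`, with a triple bond between C9 and C6. C9 carries a methyl group and C6 a formyl group.

What stands on the right? The product `C[N:5]1[CH2:4][C:6](C=O)=[C:9](C)[C@H:7]1C` is a single ring of five atoms: N5, C4, C6, C9 and C7, in that order. It carries no formal charge. C7 is a stereocentre.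

Which bonds are new, and which are gone? Two bonds form, C7-C9 and C4-C6, each running from one end of the ylide to one carbon of the alkyne. No bond breaks. C7-N5 drops to a single bond. C9-C6 is a triple bond on the left and a double bond on the right, the one double bond of the ring.

The two levels differ in how the energy is computed, not in the structures: the geometries are those of B3LYP-D3(BJ)/def2-SVP; a reaction energy is the difference between the separate, relaxed molecules of the two sides; electronic energies in the gas phase are used throughout.

The reaction energy of this step is -79.5 kcal/mol at B3LYP/def2-SVP, -87.5 kcal/mol at B3LYP-D3(BJ)/def2-SVP: a shift of -8.0 kcal/mol.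

Among the 482 steps counted for this class, shifts run from -9.2 kcal/mol to -6.0 kcal/mol in eight cases of ten, with a median of -7.4 kcal/mol; among those counted, this step lies inside that span.

On a further step of the class, the estimate of the reaction energy at B3LYP-D3(BJ)/def2-SVP is the value at B3LYP/def2-SVP less 7.4 kcal/mol, allowing 1.8 kcal/mol (how far that span reaches from its median); the margin tells how well the one level can stand in for the other in this class, not how accurate either is.

Applied to this step, the rule turns -79.5 kcal/mol into -86.9 kcal/mol (less 7.4 kcal/mol); the calculation at B3LYP-D3(BJ)/def2-SVP has -87.5 kcal/mol; the two values lie 0.6 kcal/mol apart, inside the margin.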